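`C1CCC([C@@H:9]([CH:6]=[CH2:7])[S:5][C:4]#[N:1])C1>>C1CCC(/[CH:9]=[CH:6]/[CH2:7][N:1]=[C:4]=[S:5])C1`

`FC(F)(F)c1cccc([C@H:9]([CH:6]=[CH2:7])[S:5][C:4]#[N:1])c1>>FC(F)(F)c1cccc(/[CH:9]=[CH:6]/[CH2:7][N:1]=[C:4]=[S:5])c1`

Each of the two reactions drawn here, read from left to right, is a [3,3]-sigmatropic rearrangement of an allylic cyanate or thiocyanate to an isocyanate or isothiocyanate.

Between the two starting materials one thing changes: the group on C9. The cyclopentyl member carries a saturated five-membered carbon ring there, joined through one of its ring carbons. The 3-(trifluoromethyl)phenyl member carries a benzene ring there, with the trifluoromethyl group on the ring's meta carbon, away from the reacting atoms. In each member the changed group sits directly on a reacting atom.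

The rest of the two molecules is the same allylic thiocyanate. C9 bears a hydrogen, the changed group, the sulfur S5 and a vinyl unit made of C6 and C7. S5 is bonded to the cyano carbon C4, which is triply bonded to N1. C9 is a stereocentre in each reactant.

In both reactions N1-C7 forms at the terminal vinyl carbon and S5-C9 breaks. At the transition state the reacting atoms form a ring of six atoms: N1, C4, S5, C9, C6 and C7. C6-C7 drops to a single bond, C9-C6 rises to a double bond, and C4-S5 rises to a double bond. N1-C4 is drawn triple on the left and double on the right.

The products are allylic isothiocyanates. C7 is a methylene carbon bearing the nitrogen of the isothiocyanate group, and the C9-C6 double bond is drawn trans, with the changed group on C9.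

Either member's barrier starts from the reactant at its lowest located minimum; both kinds of energy rest on the geometries computed at B3LYP-D3(BJ)/def2-SVP, and the harmonic frequencies are computed there too; a gap is called only where it is larger than 1.0 kcal/mol; the numbers compared are barriers at B3LYP-D3(BJ)/def2-SVP in the gas phase; zero-point-corrected means that the zero-point energy of the harmonic vibrations is added to the electronic energy.

In electronic energy, the cyclopentyl member has a barrier of 16.3 kcal/mol and the 3-(trifluoromethyl)phenyl member one of 12.5 kcal/mol, a gap of 3.8 kcal/mol with the 3-(trifluoromethyl)phenyl member as the lower.

The barriers in the zero-point-corrected energy are 16.0 kcal/mol for the cyclopentyl member and 12.2 kcal/mol for the 3-(trifluoromethyl)phenyl member: the two lie 3.8 kcal/mol apart, and the 3-(trifluoromethyl)phenyl member has the lower barrier.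

The cyclopentyl member's barrier moves by -0.3 kcal/mol from electronic energy to the zero-point-corrected energy, the 3-(trifluoromethyl)phenyl member's by -0.3 kcal/mol; the gap, the 3-(trifluoromethyl)phenyl member's barrier less the cyclopentyl member's, stays at -3.8 kcal/mol: unchanged to the tenth.

Among 206 counted pairs that 148 reactions of the class form, by size, the median move is 1.1 kcal/mol for a barrier and 0.2 kcal/mol for a gap, and eight gaps of ten move by 0.3 kcal/mol or less; counted over the 141 pairs whose gap is called in electronic energy: the same order in the zero-point-corrected energy in 138, the other order in none, too close to call in 3; the count takes in this pair too.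

If a further pair of this class is in question, the gap in the zero-point-corrected energy is estimated as the gap in electronic energy, plus or minus 0.3 kcal/mol in eight cases of ten; a barrier by itself moves by 1.1 kcal/mol in the median, at least twice as far as a gap (0.2 kcal/mol); these numbers leave aside how near the harmonic treatment comes to the truth.

With 0.0 kcal/mol, the move of this pair's gap lies within the allowance of 0.3 kcal/mol; the 3-(trifluoromethyl)phenyl member has the lower barrier in electronic energy and in the zero-point-corrected energy alike: the order holds.

How often such an estimate holds was counted on some computed cases of the class; for further cases it may hold less often.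

The electronic barriers are better taken from ωB97M-V/def2-TZVP, which on the same geometries gives 24.8 kcal/mol for the cyclopentyl member and 22.7 kcal/mol for the 3-(trifluoromethyl)phenyl member.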